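You asked what this step does, and the answer begins with the bonds that form and break, which you can find by comparing the two sides of the drawing: `[RhH2+:3]<-1(<-[P:6](C)(C)C)(<-[CH2:1]=[CH:2]1CN1[C@H](c2c(cc(c(O)c2)O)CC1)/C=C/C)(<-[P:4](C)(C)C)<-[OH]C>>[RhH+:3]([C@H:2](CN1[C@@H](/C=C/C)c2c(cc(O)c(c2)O)CC1)[CH3:1])(<-[P:6](C)(C)C)(<-[P:4](C)(C)C)<-[OH]C` C1-H3 forms, and Rh3-H3 and Rh3-C1 pass into an agostic contact. What happens here is an insertion of an alkene into one rhodium-hydrogen bond of a cationic dihydride. Let us read the drawing together, beginning at the metal. In the starting complex Rh3 holds two trimethylphosphine ligands and methanol. A second hydrogen sits on Rh3 on both sides of the step and takes no part in the change. The origin of the coordinates and energies is OrbMol v2, which is a neural network potential.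

The alkene C1-C2 ends an allyl arm on the nitrogen of a six-membered ring. That ring is fused to a benzene ring bearing hydroxyl groups, and a propenyl group sits on the ring carbon beside the nitrogen. In the final form, C2 is bonded to Rh3 and C1 has become a methyl carbon.

Now for what the drawing leaves open. Must the alkene turn before it can insert? At the start the alkene is already lined up with the bond from Rh3 to H3. What charge does the system carry, and is anything paired with it? The whole holds one positive charge overall, and the counterion was left out. Does H3 part from the metal once it is bonded to C1? Though it is not drawn, at the end H3 and C1 are still held by Rh3, an agostic contact.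

Next, follow the atoms through the three points. How far has the hydrogen travelled by the saddle point? At the start Rh3-H3 is 1.57 Å, at the transition state 1.61 Å, at the end 1.84 Å. At the end C1-H3 is 1.19 Å. The saddle-point length of C1-H3 is left out, as the method fixes it less well. What does the metal do with C1? Rh3-C1 runs from 2.26 Å through 2.24 Å at the transition state to 2.31 Å. And the carbon framework of the alkene? C2-C1 moves from 1.38 Å at the start to 1.42 Å at the transition state and to 1.49 Å at the end. How does C2 settle onto the metal? Rh3-C2 is 2.15 Å in the transition structure and 2.06 Å at the end. What happens to the phosphines meanwhile? Rh3-P6 goes from 2.28 Å at the start to 2.32 Å in the transition state and to 2.37 Å at the end. At the saddle point Rh3-P4 stands at 2.34 Å; it is 2.39 Å at the start and 2.24 Å at the end.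

Finally, how much energy does all this take? OrbMol v2 approximates ωB97M-V/def2-TZVPD; a small network trained at that level on similar steps corrected the electronic energies. Electronic energies hold no zero-point energy, and a hydrogen moves in this step. Barriers start from the starting form, in gas-phase electronic energy. The path crosses a saddle point 2.6 kcal/mol above the start. A single initial conformer stands behind the barrier. Counted from the start, the final form is 3.3 kcal/mol lower. That leaves 5.9 kcal/mol for the reverse step. How far can these barriers be trusted? One barrier of the step, forward or back, lies near the method's error. Were other arrangements around the metal tried? Forms with the ligands rearranged were not computed.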